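Which bonds change in the step `CC[CH:1]=[N+:2]=[N-:3].CN(C)[C:8]#[N:9]>>CC[C@@H:1]1[N:2]=[N:3][N:9]=[C:8]1N(C)C`, what does the transition state look like, and how high is the barrier?

The bonds change in a ring of five atoms, C1, N2, N3, N9 and C8, closed in the product. As drawn, from left to right, this step is a 1,3-dipolar cycloaddition of a diazo compound to a cyano group. Partner A is `CC[CH:1]=[N+:2]=[N-:3]`, which bears C1, N2 and N3, and partner B is `CN(C)[C:8]#[N:9]`, which bears C8 and N9. C1 carries an ethyl group and one hydrogen and is joined to N2, which is joined to the end nitrogen N3. N2 bears the formal positive charge and N3 the formal negative one; the product has neither. C8 carries the dimethylamino group and is triply bonded to N9. Two bonds form, C1-C8 and N3-N9, and these close the ring. No bond breaks outright in the drawing: C1-N2 drops to a single bond, and C8-N9 drops from a triple to a double bond. In the product C8 keeps the dimethylamino group and C1 keeps the ethyl group, and these two ring atoms are neighbours.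

Do the two new bonds form in one stage, or does an intermediate stand between them? Along the path the bonds change in one stage. The saddle point has C1-C8 at 2.08 Å and N3-N9 at 2.35 Å at the transition state. The finished ring has C1-C8 measuring 1.51 Å at the product end of the path and N3-N9 measuring 1.40 Å.

From here on, by bond order is meant the Wiberg bond order in the IAO basis, by charge the IAO charge, at B3LYP-D3(BJ)/def2-SVP. Which of the two new bonds has come further? C1-C8 stands at 39% of its change in bond order at the transition state, and N3-N9 stands at 22% of its change in bond order. At the transition state, C1-C8 is further along than N3-N9, because the bond order of N3-N9 at the transition state, 0.25, is smaller than that of C1-C8, 0.38. The bonds already present in the partners stand at a C1-N2 bond order of 1.20 at the transition state, a C8-N9 bond order of 2.41 and an N2-N3 bond order of 2.38. Where does this place the saddle point between the reactants and the product? On average the two forming bonds stand at 30% of their change in bond order, and the saddle point is early.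

Which partner gives electrons to the other? Partner A has given up 0.20 e of charge at the transition state, and partner B has taken up 0.20 e of charge at the transition state. Partner A shows N3 with a charge of -0.20 e at the reactant end of the path and N3 with a charge of -0.01 e at the transition state. Partner B shows N9 with a charge of -0.33 e at the reactant end of the path and N9 with a charge of -0.38 e at the transition state.

How high is the climb to this point, and where does the step end? What follows is electronic energy at PBE0-D3(BJ)/def2-TZVP on geometries from B3LYP-D3(BJ)/def2-SVP in the gas phase, with each barrier counted from the separated molecules, wherever nothing else is named. In the calculation, on the geometries optimised at B3LYP-D3(BJ)/def2-SVP, the saddle point's and those of the minima on both sides, the barrier in electronic energy above the separated molecules in the gas phase comes to 16.0 kcal/mol at B3LYP-D3(BJ)/def2-SVP, 20.6 kcal/mol at M06-2X/def2-TZVP, 19.0 kcal/mol at ωB97X-D/6-311+G(d,p), 20.8 kcal/mol at ωB97X-D/def2-TZVP and 16.9 kcal/mol at PBE0-D3(BJ)/def2-TZVP. The step ends with a -32.3 kcal/mol reaction energy at PBE0-D3(BJ)/def2-TZVP//B3LYP-D3(BJ)/def2-SVP in the gas phase, in electronic energy, between the separate, relaxed molecules of the two sides.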